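The bonds that have to be made and broken carry their atom labels in the reaction as drawn, `CC(=O)OC[C:5]#[N+:4][N-:1][C:7](C)=[O:8]>>CC(=O)OC[c:5]1[o:8][c:7](C)[n:1][n:4]1`. The step drawn here, read from left to right, is a ring closure of an N-acyl nitrile imine to a 1,3,4-oxadiazole.

One bond joins two atoms that stand apart on the reactant side: C5-O8 forms, between the two ends of the five-atom unit that runs from C5 through N4, N1 and C7 to O8. Nothing is broken outright; what goes on the product side is multiple bonding. The reactant is an open-chain nitrile imine with an acyl group on its anionic nitrogen: N4 carries the formal positive charge, N1 carries the formal negative charge, C5 is the carbon of the triple bond to N4, and O8 is the carbonyl oxygen on C7. The product is a five-membered ring with no formal charges. In this ring, O8 stands between C5 and C7, and the two nitrogens N1 and N4 are neighbours. Written with alternating single and double bonds, the ring shows three further changes. The triple bond C5-N4 drops to a double bond. C7-O8 drops to a single bond. N1-C7 rises to a double bond. Outside the atoms of the ring, C5 bears an acetoxymethyl group and C7 bears a methyl group.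

The class is one in which one molecule becomes another; a single level serves throughout, B3LYP-D3(BJ)/def2-SVP in the gas phase, for geometries and harmonic frequencies too; for both reaction energies the reactant side's energy is taken off the product side's: a difference between the reactant and the product, each at its lowest located minimum. The electronic reaction energy of this step, -34.2 kcal/mol, becomes -32.3 kcal/mol with zero-point energy: the correction amounts to +1.9 kcal/mol. Zero-point energy is what vibrations hold even at absolute zero; the number of molecules stays the same, so no free motion is traded for vibration: the correction comes from vibrations that have grown stiffer or softer. Across all classes, over 14,077 computed steps in which one molecule becomes another (none larger than 26 non-hydrogen atoms), 0.0 kcal/mol is the median correction, and from -0.9 kcal/mol to +1.8 kcal/mol lie four in five; for a step whose class is not counted, that gives: the electronic reaction energy as it stands, margin 1.8 kcal/mol. In this class by itself 134 steps are counted: a median correction of +1.6 kcal/mol, with four in five from +1.5 kcal/mol to +1.9 kcal/mol; this step lies at the upper end of that range. The finer rule puts the reaction energy with zero-point energy of a further step of the class at its electronic reaction energy plus 1.6 kcal/mol, margin 0.3 kcal/mol, as far as that range reaches from the median; it is the correction's spread that the margin measures: how accurate the reaction energy is at this level is another matter. Here the rule by the count of molecules leaves -34.2 kcal/mol as it stands, and the calculation gives -32.3 kcal/mol: a gap of 1.9 kcal/mol, outside that rule's margin of 1.8 kcal/mol. By the class's median, -34.2 kcal/mol plus 1.6 kcal/mol, the estimate for this step is -32.6 kcal/mol: a gap of 0.3 kcal/mol to the computed -32.3 kcal/mol, inside the class's margin of 0.3 kcal/mol; the nearer estimate is the class's. On the same geometries the more reliable ωB97M-V/def2-TZVP gives this step an electronic reaction energy of -42.7 kcal/mol.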